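`COC[C@H:3](C)[C:8](=O)[N:1]=[N+:4]=[N-:2]>>COC[C@H:3](C)[N:1]=[C:8]=O.[N:4]#[N:2]`

`CC(C)O[C@H:3](C)[C:8](=O)[N:1]=[N+:4]=[N-:2]>>CC(C)O[C@H:3](C)[N:1]=[C:8]=O.[N:4]#[N:2]`

Each of the two reactions drawn here, read from left to right, is a Curtius rearrangement.

Same in both: each starting molecule is an acyl azide. C8 is the carbonyl carbon, bonded to its oxygen, to C3 and to N1, and the azide chain runs N1, N4, N2. C3 also carries a hydrogen and a methyl group. The bond changes are common to both members too. C3-N1 forms, C3-C8 breaks and N1-N4 breaks, so C3 ends up bonded to N1 in place of C8. C8-N1 rises to a double bond, N4-N2 rises to a triple bond, and C8 keeps its oxygen. The one changed group is the remaining substituent on C3. In the methoxymethyl member it is the methoxymethyl group, attached to C3 through its methylene carbon, with the ether oxygen one atom further out. In the isopropoxy member it is the isopropoxy group, attached to C3 through its oxygen. Either way the group stands directly on C3, an atom that gains one bond and loses one. The products are the isocyanates, `COC[C@H](C)N=C=O` from the methoxymethyl member and `CC(C)O[C@H](C)N=C=O` from the isopropoxy member, plus dinitrogen, `[N:4]#[N:2]`, made of N4 and N2.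

Both kinds of energy are computed on one set of geometries, optimised at B3LYP-D3(BJ)/def2-SVP, with the harmonic frequencies from there; the two barriers have the same kind of zero: the reactant at its lowest located minimum; at 1.0 kcal/mol or less a gap counts as too close to call; all barriers here come from one level, B3LYP-D3(BJ)/def2-SVP, in the gas phase; a free energy here means 298.15 K and an ideal gas at 1 atm for every molecule.

In electronic energy the calculation gives 35.7 kcal/mol for the methoxymethyl member and 33.2 kcal/mol for the isopropoxy member; the isopropoxy member's is the lower by 2.5 kcal/mol.

In free energy one finds a barrier of 32.4 kcal/mol for the methoxymethyl member and of 30.1 kcal/mol for the isopropoxy member; the isopropoxy member's is the lower by 2.3 kcal/mol.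

The methoxymethyl member's barrier moves by -3.3 kcal/mol from electronic energy to free energy, the isopropoxy member's by -3.1 kcal/mol; with its sign, as the isopropoxy member's barrier less the methoxymethyl member's, the gap reads -2.5 kcal/mol and then -2.3 kcal/mol: a move of 0.2 kcal/mol.

Across 297 counted pairs of 203 reactions in this class, the same change of the kind of energy moves a barrier by 3.7 kcal/mol in the median and a pair's gap by 0.4 kcal/mol, sizes without sign; eight of ten gaps move by 0.6 kcal/mol or less; of the 146 pairs whose gap is called in electronic energy, the order in free energy is the same in 126, the reverse in none and too close to call in 20; this pair is one of those counted.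

Should a further pair of this class come up, the gap in free energy is usually found within 0.6 kcal/mol of the gap in electronic energy; a barrier by itself moves by 3.7 kcal/mol in the median, at least twice as far as a gap (0.4 kcal/mol); the 0.6 kcal/mol comes from the spread of the gaps' moves and says nothing of the error of the harmonic treatment.

This pair's gap moves by 0.2 kcal/mol, within the allowance of 0.6 kcal/mol; the order of the two holds, with the isopropoxy member the lower in electronic energy as in free energy.

How often such an estimate holds was counted on some computed cases of the class; for further cases it may hold less often.

Outside that comparison, on the same geometries, the more reliable ωB97M-V/def2-TZVP gives electronic barriers of 27.9 kcal/mol for the methoxymethyl member and 27.4 kcal/mol for the isopropoxy member. By those values the two barriers are too close to rank. In free energy, by the same corrections as above, they become 24.6 kcal/mol for the methoxymethyl member and 24.3 kcal/mol for the isopropoxy member, so there the two barriers are too close to rank.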